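Diazomethane, `C=[N+]=[N-]`, meets two cyclopentenes, `CC(C)C1=CCCC1` and `C1=C(C2OCCO2)CCC1`. The first carries an isopropyl group on the ring double bond, and the second carries a 1,3-dioxolan-2-yl group at that same position. The isopropyl case, as drawn, is `[CH2:2]=[N+:9]=[N-:4].CC(C)[C:6]1=[CH:8]CCC1>>CC(C)[C@@:6]12CCC[C@@H:8]1[N:4]=[N:9][CH2:2]2`.

The labels place the change exactly. The group sits on C6, an atom that gains a bond to the dipole carbon C2. Its neighbour C8 bears one hydrogen and takes up the terminal nitrogen N4. C2-C6 and N4-C8 form, and the new ring holds five atoms: C2, N9, N4, C8 and C6. The varied group therefore stands directly on a reacting atom.

What should that group do to the barrier? The forecaster pictured diazomethane as a nucleophilic dipole. An alkene poorer in electrons should then meet it with a lower barrier. An isopropyl group would push electron density into the double bond, and that should make the alkene less receptive to the dipole carbon. The two oxygens of the 1,3-dioxolan-2-yl group would pull density away inductively, and C6 should become a better partner for C2. The forecaster argued that the free methyls of the isopropyl group would also hamper the approach to C6. The forecaster judged the dioxolane ring to be tied back. The forecaster concluded that the 1,3-dioxolan-2-yl member would have the lower barrier, and it guessed a number for the gap.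

What follows is electronic energy at ωB97M-V/def2-TZVP on geometries from B3LYP-D3(BJ)/def2-SVP in the gas phase, with each barrier counted from the separated molecules, wherever nothing else is named. Take the order of the two members. The blind forecast that the 1,3-dioxolan-2-yl member would have the lower barrier holds: the barrier in electronic energy above the separated molecules at ωB97M-V/def2-TZVP//B3LYP-D3(BJ)/def2-SVP in the gas phase for the isopropyl member, 19.1 kcal/mol, is higher than that for the 1,3-dioxolan-2-yl member, 15.4 kcal/mol. Now the size of the gap: the blind forecast of 1.5 kcal/mol for the gap by which the 1,3-dioxolan-2-yl member would lie below the other, both barriers taken in electronic energy above the separated molecules at ωB97M-V/def2-TZVP//B3LYP-D3(BJ)/def2-SVP in the gas phase, came out 2.2 kcal/mol too small.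

What does exchanging the group do to the barrier? The barrier in electronic energy above the separated molecules at ωB97M-V/def2-TZVP//B3LYP-D3(BJ)/def2-SVP in the gas phase of the isopropyl member lies 3.7 kcal/mol above that of the 1,3-dioxolan-2-yl member.

The next question concerns the two transition states. The bond orders are of Wiberg's kind, in the IAO basis, at B3LYP-D3(BJ)/def2-SVP. C2-C6 closes on the carbon that bears the group, so it is the bond to ask about at once, and N4-C8 closes on the neighbouring carbon. At the transition state of the isopropyl member, C2-C6 and N4-C8 are about equally far along. Turning to the other member, C2-C6 and N4-C8 are about equally far along at the transition state of the 1,3-dioxolan-2-yl member. Set side by side, the two members are about the same in the C2-C6 distance, the N4-C8 distance, the mean share of their change in bond order that the two forming bonds have made and the synchronicity, all at the transition state. On the place along the path, the transition state is early in both members.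

Where does the step end? In each drawn product, C6-C8 drops to a single bond, C2-N9 drops to a single bond, and the two nitrogens stay doubly bonded inside the ring. The reaction energy in electronic energy between the separate, relaxed molecules of the two sides at ωB97M-V/def2-TZVP//B3LYP-D3(BJ)/def2-SVP in the gas phase for the isopropyl member, -39.6 kcal/mol, is higher than that for the 1,3-dioxolan-2-yl member, -43.3 kcal/mol.

One comparison remains, taken at the level of the geometries: the barrier in electronic energy above the separated molecules at B3LYP-D3(BJ)/def2-SVP in the gas phase for the isopropyl member, 15.3 kcal/mol, is higher than that for the 1,3-dioxolan-2-yl member, 11.1 kcal/mol.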